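On seeing the structures, the forecaster thought of a ring closure of a conjugated chain of four carbons. The open form is `C/[C:8]([CH:4]=[C:5]=N)=[CH:9]\N`, and the chain runs C5, C4, C8, C9. C5 carries the terminal nitrogen of the cumulated unit, C8 bears a methyl group, and C9 bears an amino group. In the closed form `[H]/N=[C:5]1\[CH:4]=[C:8](C)[CH:9]1N` these four carbons make up a ring of four atoms. C9-C5 forms as the only new bond, and none breaks.

The forecaster reasoned that the barrier would be the price of bending the chain into the small ring and rehybridizing C5 and C9, set against the gain of one new single bond. It reasoned that the amino group should enrich C9 in electrons, while the nitrogen on C5 should draw density away from that carbon; the first premise is probably mistaken, since an enamine nitrogen enriches the far carbon, here C8. To the forecaster this push and pull would stabilize the partly made bond at the transition state, so the barrier was expected to be moderate. The methyl group was thought to be a spectator. For C9-C5 at the saddle point the forecaster assumed a distance of the kind expected in closures that give a cyclobutene. On the position of the transition state, the forecaster judged that the energies of the open and the closed form would lie close to each other, and it guessed a central saddle point.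

The calculation takes up the geometry at the outset. As to the course of the closure, the path runs in one stage, and the saddle point has a single imaginary frequency of 566i cm-1. The calculation gives a C9-C5 distance of 2.11 Å at the transition state, against a C9-C5 distance of 1.56 Å at the product end of the path. How the electrons are distributed at that point needs a convention: the charges are IAO charges and the bond orders are of Wiberg's kind, in the IAO basis, at B3LYP-D3(BJ)/def2-SVP. Around the ring, the calculation finds C9-C5 with a bond order of 0.42 at the transition state, C8-C9 with a bond order of 1.27 and C8-C4 with a bond order of 1.42. The fourth side of the ring is C4-C5 with a bond order of 1.39. In terms of progress, C9-C5 has covered 43% of the way to its product bond order. On the two ends of the new bond the calculation gives a charge of -0.04 e on C9 at the reactant end of the path and a charge of 0.19 e on C5. At the saddle point it gives a charge of -0.06 e on C9 at the transition state and a charge of 0.14 e on C5.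

The energies come next, and what follows is electronic energy at M06-2X/def2-TZVP on geometries from B3LYP-D3(BJ)/def2-SVP in the gas phase wherever nothing else is named, with each barrier counted from the minimum at the reactant end of the path. The calculation gives a barrier of 30.3 kcal/mol in electronic energy above the minimum at the reactant end of the path at M06-2X/def2-TZVP//B3LYP-D3(BJ)/def2-SVP in the gas phase. Across the functionals, the same saddle point gives a barrier in electronic energy above the minimum at the reactant end of the path in the gas phase of 28.1 kcal/mol at B3LYP-D3(BJ)/def2-SVP, 28.8 kcal/mol at ωB97M-V/def2-TZVP and 30.3 kcal/mol at M06-2X/def2-TZVP. For the balance between open and closed form the calculation gives a reaction energy of 0.3 kcal/mol in electronic energy between the minima at the two ends of the path at M06-2X/def2-TZVP//B3LYP-D3(BJ)/def2-SVP in the gas phase.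

The verdicts follow item by item. On the length of the new bond, the blind forecast of 2.05 Å for C9-C5 at the transition state came out 0.06 Å too short, which counts as a hit. On the place of the saddle point along the path, the blind forecast that the transition state would be central holds: the saddle point is central. On the height of the climb, the blind forecast of 22.0 kcal/mol for the barrier in electronic energy above the minimum at the reactant end of the path at M06-2X/def2-TZVP//B3LYP-D3(BJ)/def2-SVP in the gas phase came out 8.3 kcal/mol too low.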